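`C[C:8]1([N:5]=[N+:9]=[CH-:3])[N:4]=[C:1]1N`

Five atoms carry the change at the saddle point: C1, C3, N9, N5 and C8 make up the ring of reacting atoms there. What do the drawn structures say about them? The reactant `C[C:8]1([N:5]=[N+:9]=[CH-:3])[N:4]=[C:1]1N` holds a ring of three atoms, C8, N4 and C1. C8 also bears a methyl group and the chain N5, N9, C3, whose end C3 is drawn with a negative formal charge next to a positive N9. C1 bears the amino group. The product `C[c:8]1[n:5][n:9][cH:3][c:1](N)[n:4]1` is a ring of six atoms. To get there, C1-C3 forms and C1-C8 breaks, so C1 leaves C8 and is joined to the chain's end, while N4 stays bonded to both carbons.

What has to be known before a barrier can be quoted at all? The conventions come first: energies are given in electronic energy at B3LYP-D3(BJ)/def2-SVP in the gas phase, unless something else is named, and a barrier is counted from the minimum at the reactant end of the path. The saddle point and the minima on both sides of it were optimised at B3LYP-D3(BJ)/def2-SVP, and each further level is a single point on those structures.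

How high is the climb at the geometry's own level? The calculation finds an 18.8 kcal/mol barrier in electronic energy above the minimum at the reactant end of the path at B3LYP-D3(BJ)/def2-SVP in the gas phase. Where does the path end? The answer is a -85.2 kcal/mol reaction energy in electronic energy between the minima at the two ends of the path at B3LYP-D3(BJ)/def2-SVP in the gas phase.

What part of that barrier belongs to the dispersion term? With the term taken away, the same structures give a 20.0 kcal/mol barrier in electronic energy above the minimum at the reactant end of the path at B3LYP/def2-SVP//B3LYP-D3(BJ)/def2-SVP in the gas phase. Seen from the other side, at B3LYP-D3(BJ)/def2-SVP, in electronic energy, the D3(BJ) dispersion term lowers the barrier, counted from the minimum at the reactant end of the path, by 1.2 kcal/mol. The reaction energy computed alongside is a -84.2 kcal/mol reaction energy in electronic energy between the minima at the two ends of the path at B3LYP/def2-SVP//B3LYP-D3(BJ)/def2-SVP in the gas phase.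

How does the number move when both the functional and the basis set are exchanged? The next level in line yields a 20.4 kcal/mol barrier in electronic energy above the minimum at the reactant end of the path at M06-2X/def2-TZVP//B3LYP-D3(BJ)/def2-SVP in the gas phase. As a shift, going from B3LYP-D3(BJ)/def2-SVP to M06-2X/def2-TZVP//B3LYP-D3(BJ)/def2-SVP, in electronic energy in the gas phase, raises the barrier, counted from the minimum at the reactant end of the path, by 1.6 kcal/mol. For the two ends of the path this level returns a -83.5 kcal/mol reaction energy in electronic energy between the minima at the two ends of the path at M06-2X/def2-TZVP//B3LYP-D3(BJ)/def2-SVP in the gas phase.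

And the remaining level, with the same basis set as the one before? Here the step has a 17.5 kcal/mol barrier in electronic energy above the minimum at the reactant end of the path at ωB97M-V/def2-TZVP//B3LYP-D3(BJ)/def2-SVP in the gas phase. Its reaction energy comes out as a -87.5 kcal/mol reaction energy in electronic energy between the minima at the two ends of the path at ωB97M-V/def2-TZVP//B3LYP-D3(BJ)/def2-SVP in the gas phase. Which way does this barrier move against the geometry's own level? In the calculation, going from B3LYP-D3(BJ)/def2-SVP to ωB97M-V/def2-TZVP//B3LYP-D3(BJ)/def2-SVP, in electronic energy in the gas phase, lowers the barrier, counted from the minimum at the reactant end of the path, by 1.3 kcal/mol.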